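The bonds to be made and reordered in `C/[C:8]([N:9]=[C:7]=N)=[C:1](\C)O>>[H]/N=[C:7]1/[N:9]=[C:8](C)[C:1]1(C)O` lie among the atoms C1, C7, C8 and N9. In this step a carbon-carbon bond forms, a carbon-nitrogen single bond becomes a double bond, a carbon-carbon double bond becomes a single bond and a carbon-nitrogen double bond becomes a single bond; the steps of its class, steps that start from one molecule, taken from a public data set and computed anew, all share this pattern of bonds between the same elements. Membership goes by the changing bonds and by which of them share an atom, not by what else the molecule bears; the largest member has 10 non-hydrogen atoms. The reactant is an open-chain enol with a carbodiimide on its carbon-carbon double bond. C1 bears a methyl group and a hydroxyl group and is joined by a double bond to C8. C8 bears a second methyl group and is joined by a single bond to N9. N9 is one nitrogen of the carbodiimide: it has a double bond to C7, and C7 has a second double bond to the terminal nitrogen, which carries one hydrogen. C1 and C7 are not bonded in the reactant, with C8 and N9 between them along the chain. The new C1-C7 bond closes that chain, and the reacting atoms form a ring of four atoms at the saddle point. C1-C8 drops to a single bond, C8-N9 rises to a double bond and N9-C7 drops to a single bond. The product is a four-membered ring of C1, C7, N9 and C8. C1 is now a saturated ring carbon bearing its methyl and hydroxyl groups, and C7 holds an exocyclic double bond to the nitrogen with its hydrogen. On geometries from B3LYP-D3(BJ)/def2-SVP throughout: electronic energies in the gas phase, with barriers from the minimum at the reactant end of the path. The barrier of this step: 56.6 kcal/mol at B3LYP-D3(BJ)/def2-SVP; 52.0 kcal/mol at ωB97M-V/def2-TZVP; the move, -4.6 kcal/mol. Of its class 289 steps are computed alike: for them that move has a median of -0.8 kcal/mol, and eight of ten lie between -3.4 kcal/mol and +0.7 kcal/mol: this step lies under the lower end of that span. A median move of -0.8 kcal/mol is less than the scatter around it: the allowance counts for more than the median; for a next step of this class computed alike, add the class's median to its barrier at B3LYP-D3(BJ)/def2-SVP and allow 2.6 kcal/mol either way for the barrier at ωB97M-V/def2-TZVP: of the steps counted, eight of ten or more bear that out. If nothing is added, this step's barrier at B3LYP-D3(BJ)/def2-SVP is 4.6 kcal/mol off the one at ωB97M-V/def2-TZVP; with the median added the sum reads 55.8 kcal/mol and misses by 3.8 kcal/mol: outside the allowance. The 289 steps counted include this step.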